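The forecaster thought of a thermal cycloaddition on seeing these two structures, with a ketene adding across an aldehyde carbonyl to give a four-membered lactone ring. Note the bookkeeping before going on. Partner A is `CO[C:8](C)=[C:5]=O`, which bears C5 and C8, and partner B is `COC(=O)OC[CH:7]=[O:1]`, which bears O1 and C7. Two bonds form, C8-C7 and C5-O1. C8-C5 drops to a single bond, and C7-O1 drops to a single bond. The drawn product carries a four-membered ring. C8 keeps its methyl and methoxy groups, and C7 keeps the methylene that carries the carbonate.

The forecaster reasoned that C5 would be the most electrophilic site and that O1 would attack it ahead of the closure at C8-C7. It reasoned that C8 would then become enolate-like and bond to C7. The forecaster argued that the methoxy group should make C8 more nucleophilic toward C7. It also thought the methyl group should slow the approach slightly. The carbonate-bearing methylene should make C7 a better electrophile and O1 a poorer donor. The forecaster judged that these effects should roughly balance. The barrier should then be typical of an uncatalysed ketene-aldehyde cycloaddition in the gas phase. The forecaster expected C5-O1 to be well on its way at the saddle point and C8-C7 to be still long. The forecaster concluded that the transition state should sit at a central position along the path.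

Now the calculation. The path runs in one stage. Height of the climb next. The level is ωB97X-D/def2-TZVP//B3LYP-D3(BJ)/def2-SVP in the gas phase and the energies are given in electronic energy, unless something else is named; a barrier is counted from the complex of the two partners. With the saddle point and the minima on both sides kept as optimised at B3LYP-D3(BJ)/def2-SVP, the barrier in electronic energy above the complex of the two partners in the gas phase comes to 18.7 kcal/mol at B3LYP-D3(BJ)/def2-SVP, 22.9 kcal/mol at M06-2X/def2-TZVP, 16.6 kcal/mol at PBE0-D3(BJ)/def2-SVP, 22.7 kcal/mol at ωB97X-D/6-311+G(d,p) and 22.5 kcal/mol at ωB97X-D/def2-TZVP. The blind forecast of 30.0 kcal/mol for the barrier in electronic energy above the complex of the two partners at ωB97X-D/def2-TZVP//B3LYP-D3(BJ)/def2-SVP in the gas phase came out 7.5 kcal/mol too high. Past the saddle point comes a reaction energy of -36.7 kcal/mol in electronic energy between the minima at the two ends of the path at ωB97X-D/def2-TZVP//B3LYP-D3(BJ)/def2-SVP in the gas phase.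

What goes into the climb? On the cost side, the electronic distortion energy of partner B at B3LYP-D3(BJ)/def2-SVP in the gas phase, 8.0 kcal/mol, is smaller than that of partner A, 16.5 kcal/mol. Against that stands an electronic interaction energy of -15.3 kcal/mol between the two distorted partners at the transition state at B3LYP-D3(BJ)/def2-SVP in the gas phase.

Orbitals next. The ketene partner has the HOMO of partner A at -5.4 eV at B3LYP-D3(BJ)/def2-SVP and the LUMO of partner A at -1.4 eV at B3LYP-D3(BJ)/def2-SVP. The aldehyde partner has the HOMO of partner B at -7.3 eV at B3LYP-D3(BJ)/def2-SVP and the LUMO of partner B at -1.0 eV at B3LYP-D3(BJ)/def2-SVP. Pairing them across, the gap from the HOMO of partner A to the LUMO of partner B at B3LYP-D3(BJ)/def2-SVP, 4.4 eV, is smaller than the gap from the HOMO of partner B to the LUMO of partner A at B3LYP-D3(BJ)/def2-SVP, 5.8 eV.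

Which way does charge move? For this and for the bond analysis, by bond order is meant the Wiberg bond order in the IAO basis, by charge the IAO charge, at B3LYP-D3(BJ)/def2-SVP. Between the partners, partner A has given up 0.14 e of charge at the transition state, and partner B has taken up 0.14 e of charge at the transition state. The aldehyde oxygen carries a charge of -0.37 e on O1 at the reactant end of the path and then a charge of -0.45 e on O1 at the transition state. The central ketene carbon carries a charge of 0.33 e on C5 at the reactant end of the path and then a charge of 0.40 e on C5 at the transition state.

On to the geometry of the saddle point. The optimised structure has C8-C7 at 2.28 Å. The forecast of 2.30 Å for C8-C7 came out 0.02 Å too long, which counts as a hit. The oxygen side of the ring shows C5-O1 at 2.03 Å. The forecast of 1.85 Å for C5-O1 came out 0.18 Å too short. For scale, the finished ring has C8-C7 at 1.57 Å at the product end of the path and C5-O1 at 1.37 Å.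

Bond orders give the other measure. The bond order of C8-C7 at the transition state, 0.27, and that of C5-O1, 0.28, are about the same. The two bonds already in place show C8-C5 with a bond order of 1.30 at the transition state and C7-O1 with a bond order of 1.48. Now the two new bonds. C8-C7 has covered 28% of the way to its product bond order, and C5-O1 has covered 27% of the way to its product bond order.

How far along is the saddle point as a whole? On average the two forming bonds stand at 28% of their change in bond order. The blind forecast that the transition state would be central does not hold: this is an early transition state.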